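Which bonds have to be made and broken in `N#C[C:8]1=[C:5](C#N)[C@@:1]2(c3ccncc3)[CH:9]=[CH:7][C@@H:2]1[CH2:4][CH2:11]2>>N#C[c:8]1[c:5](C#N)[c:1](-c2ccncc2)[cH:9][cH:7][cH:2]1.[CH2:4]=[CH2:11]`, and what is its barrier?

As drawn, from left to right, this step is a retro-Diels-Alder loss of an alkene from a bicyclooctadiene to an arene.

Two bonds break, C1-C11 and C2-C4, and no bond forms between atoms that were unconnected in the reactant. Every other change is a change of bond order. To place these bonds, look at the reactant. It is a bicyclic molecule with two bridgehead carbons, C1 and C2, linked by three bridges of two carbons each. The bridge C4-C11 is saturated and has a methylene at each end. The bridge C5-C8 is drawn as a double bond, with C5 attached to C1 and C8 attached to C2. The bridge C7-C9 is also drawn as a double bond, with C9 attached to C1 and C7 attached to C2. Any two of the three bridges, with the two bridgeheads, make up a six-membered ring.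

Now the substituents at the reacting atoms. C1 bears a pyridyl group and C2 bears a hydrogen. C5 and C8 each bear a cyano group, and C7 and C9 each bear a hydrogen. No bond of the pyridine ring or of the cyano groups changes.

The two breaking bonds release the saturated bridge, and C4-C11 rises to a double bond in ethene. C1-C5, C1-C9, C8-C2 and C2-C7 gain double-bond character, and C5-C8 and C7-C9, drawn double in the reactant, end as bonds of the new ring. That ring, the one new feature of the other product, is an arene of C1, C5, C8, C2, C7 and C9.

Electronic energies in the gas phase, barriers from the reactant at its lowest located minimum; both levels on geometries from B3LYP-D3(BJ)/def2-SVP.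

28.4 kcal/mol at B3LYP-D3(BJ)/def2-SVP, 25.9 kcal/mol at B3LYP-D3(BJ)/def2-TZVP: this step's barrier moves by -2.5 kcal/mol between the two.

Eight of ten of the 78 steps of its class computed alike show a move between -2.8 kcal/mol and -2.1 kcal/mol, with a median of -2.5 kcal/mol: this step lies inside that span.

A next step of this class computed alike: its barrier at B3LYP-D3(BJ)/def2-SVP plus the class's median, give or take 0.4 kcal/mol, is what to expect at B3LYP-D3(BJ)/def2-TZVP: it held in eight of ten or more of these steps.

For this step too the sum came within the allowance: 25.9 kcal/mol, 0.0 kcal/mol from its barrier at B3LYP-D3(BJ)/def2-TZVP. B3LYP-D3(BJ)/def2-TZVP puts this step's barrier too low: on the same geometries ωB97M-V/def2-TZVP gives 35.3 kcal/mol.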